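`[c:3]1(c(F)cc(-c2ccc(nc2)F)c(O[C@H](CC)C)[cH:4]1)[NH:2][C:7](/[C:1](=C(\O)C)C#N)=[O:6]`

How high is the barrier to turning the amide about C7-N2 in this molecule? Start from the drawing: `[c:3]1(c(F)cc(-c2ccc(nc2)F)c(O[C@H](CC)C)[cH:4]1)[NH:2][C:7](/[C:1](=C(\O)C)C#N)=[O:6]`. No bond forms or breaks: this is a turn around the carbon-nitrogen bond in an N-aryl amide. The moving part is the bond C7-N2, which joins the carbonyl carbon to the nitrogen. N2 carries H2, C7 and the ring carbon C3, while C7 carries O6 and C1. On the acyl side, C1 bears a cyano group and is double-bonded to a carbon with a methyl group and a hydroxyl group. On the aryl side, C3 belongs to a benzene ring. Its neighbour C4 carries hydrogen, its other neighbour carries fluorine, and further round the ring sit a branched butoxy group and a fluoropyridine ring. The neural network potential OrbMol v2 provided both geometries and energies. The drawing leaves several matters open. On which side of the bond does C3 stand in each minimum? Does C7-N2 stretch on the way up? Do the carbonyl group and its neighbouring bond respond? Does N2 keep its shape, and does the benzene ring stay put? The geometry at each stationary point answers these in turn. In the first minimum C3 stands on the side of O6, and in the second minimum H2 does. The dihedral angle O6-C7-N2-C3 goes from about 0° in the first minimum to -62° at the saddle and to about -165° in the second minimum. At the saddle point the torsion angle O6-C7-N2-H2 comes to 70°; it is about -175° in the first minimum and about 10° in the second minimum. At the transition state C3 and H2 straddle the carbonyl plane and lean toward O6. At the saddle point C7-N2 is 1.43 Å; it is 1.36 Å in the first minimum and 1.36 Å in the second minimum. C7-C1 passes from 1.47 Å through 1.45 Å in the transition structure to 1.47 Å. At the saddle point C7-O6 measures 1.23 Å; it is 1.24 Å in the first minimum and 1.24 Å in the second minimum. The angle sum at N2 reads about 340° at the saddle, against 360° in the first minimum and 360° in the second minimum. C3-N2 turns as well on the way: the tilt about C3-N2, counted from flat, moves from about 60° through about 40° at the saddle point to about 55°. The energies complete the answer. Barriers start from the starting form, in gas-phase electronic energy. The turn meets a barrier of 14.4 kcal/mol. The barrier is that of a single initial conformer. The second minimum sits 1.6 kcal/mol above the first, leaving a barrier of 12.8 kcal/mol for the way back. OrbMol v2 aims to copy ωB97M-V with def2-TZVPD. All of this belongs to the path traced above. Just one of the two paths over the top was computed.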